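The cyclobutyl member is drawn as `O=[c:7]1[o:5][n:6][c:1]([CH:2]2CCC2)[o:9]1>>O=[C:7]=[O:5].C1C[CH:2]([N:6]=[C:1]=[O:9])C1`, and the cyclopropyl member as `O=[c:7]1[o:5][n:6][c:1]([CH:2]2CC2)[o:9]1>>O=[C:7]=[O:5].C1C[CH:2]1[N:6]=[C:1]=[O:9]`. As drawn, from left to right, either reaction is a loss of carbon dioxide from a dioxazolone to an isocyanate (the Lossen type).

What stays the same in the cyclobutyl member and the cyclopropyl member is the five-membered ring of the reactant, which runs through C7, O5, N6, C1 and O9 and closes on C7. C7 carries a carbonyl oxygen outside the ring, and C1 carries a carbocycle through its ring carbon C2. In each reaction one bond forms and three break. The new bond is C2-N6, and the bonds that break are C2-C1, N6-O5 and C7-O9. In the drawn products C1-O9 rises to a double bond, and O5-C7 rises to a double bond. The one group that changes is the carbocycle on C1, a four-membered ring in the cyclobutyl member and a three-membered ring in the cyclopropyl member. Its ring carbon C2 is itself a reacting atom, which gains a bond to N6 and loses its bond to C1. The other carbons of that ring stand further off, and their bonds stay as drawn. One product is carbon dioxide, made up of C7, O5 and the carbonyl oxygen. The other is an isocyanate whose nitrogen N6 bears the carbocycle.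

The geometries come from B3LYP-D3(BJ)/def2-SVP for both levels; no lower barrier is named where the two lie within 1.0 kcal/mol; all barriers here are electronic energies in the gas phase; the two barriers have the same kind of zero: the reactant at its lowest located minimum. At B3LYP-D3(BJ)/def2-SVP the barrier is 37.2 kcal/mol for the cyclobutyl member and 42.0 kcal/mol for the cyclopropyl member, a gap of 4.8 kcal/mol with the cyclobutyl member as the lower. At B3LYP-D3(BJ)/def2-TZVP one finds a barrier of 33.8 kcal/mol for the cyclobutyl member and of 38.2 kcal/mol for the cyclopropyl member: the two lie 4.4 kcal/mol apart, and the cyclobutyl member has the lower barrier. The barriers move by -3.4 kcal/mol for the cyclobutyl member and by -3.8 kcal/mol for the cyclopropyl member between B3LYP-D3(BJ)/def2-SVP and B3LYP-D3(BJ)/def2-TZVP: the gap (the cyclopropyl member's barrier less the cyclobutyl member's) goes from +4.8 kcal/mol to +4.4 kcal/mol and so moves by 0.4 kcal/mol. Over 269 counted pairs, made of 190 reactions of this class, the median size of a barrier's move is 4.1 kcal/mol, that of a gap's move 0.1 kcal/mol; 0.3 kcal/mol or less is the move of eight gaps in ten; counted over the 63 pairs whose gap is called at B3LYP-D3(BJ)/def2-SVP: the same order at B3LYP-D3(BJ)/def2-TZVP in 49, the other order in none, too close to call in 14; this pair is among those counted. When a further pair of the class is taken up, what the gap is at B3LYP-D3(BJ)/def2-SVP serves as the estimate at B3LYP-D3(BJ)/def2-TZVP, and eight of ten stay within 0.3 kcal/mol of that; a barrier by itself moves by 4.1 kcal/mol in the median, at least twice as far as a gap (0.1 kcal/mol); what is counted is what the change of level does to a pair's gap, not the error of either level. Worked on this pair: a move of 0.4 kcal/mol, beyond the allowance of 0.3 kcal/mol; the order of the two holds, with the cyclobutyl member the lower at B3LYP-D3(BJ)/def2-SVP as at B3LYP-D3(BJ)/def2-TZVP.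

How often such an estimate holds was counted on some computed cases of the class; for further cases it may hold less often.

B3LYP-D3(BJ)/def2-TZVP puts the barriers too low: on the same geometries ωB97M-V/def2-TZVP gives 41.4 kcal/mol for the cyclobutyl member and 45.1 kcal/mol for the cyclopropyl member.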